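Which bonds have to be made and broken, and between which labelled atoms, in `C/[N+:9]([CH2-:5])=[CH:2]\C#N.C[C:7](C#N)=[CH2:1]>>C[N:9]1[CH2:5][CH2:1][C@@:7](C)(C#N)[C@H:2]1C#N`?

The step drawn here, read from left to right, is a 1,3-dipolar cycloaddition of an azomethine ylide to an alkene.

Two bonds form: C2-C7 and C5-C1. Both join one molecule to the other. In the alkene, C7-C1 drops to a single bond. No bond breaks outright.

What does the ylide `[CH2-:5]/[N+:9](C)=[CH:2]/C#N` bring to these bonds? Its nitrogen, N9, carries the formal positive charge and a methyl group. N9 is joined by a single bond to C5, a methylene end that carries the formal negative charge, and by a double bond to C2. C2 carries one hydrogen and a cyano group. The reacting unit of this molecule is thus the three-atom chain C5, N9, C2, with N9 in the middle and a carbon at each end.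

What does the alkene `[CH2:1]=[C:7](C)C#N` bring? C1 is a methylene end with two hydrogens. C7 carries a methyl group and a cyano group, and it has no hydrogen. The methylene end of the alkene bonds to the methylene end of the ylide, and C7 bonds to C2, so each new bond links two carbons of like substitution: two methylene carbons in one, two cyano-bearing carbons in the other.

What is new in the product `C[N:9]1[CH2:5][CH2:1][C@@:7](C)(C#N)[C@H:2]1C#N`? A five-membered ring runs through N9, C5, C1, C7 and C2. The formal charges are gone, and N9 is a neutral nitrogen with three single bonds. C2 and C7 are stereocentres as drawn, and C7 has four carbon neighbours.

What shape does the saddle point of this step have? It is endo.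

The geometries come from B3LYP-D3(BJ)/def2-SVP; the barriers, electronic energies in the gas phase, count from the complex of the two partners. Counted from the separated molecules this step's barrier at B3LYP/def2-SVP is 5.5 kcal/mol: the two first bind to a complex 6.4 kcal/mol below them, and it is from that complex that the climb to the saddle point starts; so the barriers here count from it. Keep basis-set superposition in mind: with a double-zeta basis, partners that sit close use each other's basis functions, so the complex and the saddle point both come out a few kcal/mol too low relative to the separated molecules.

The barrier of this step: 11.9 kcal/mol at B3LYP/def2-SVP; 5.8 kcal/mol at B3LYP-D3(BJ)/def2-SVP; the move, -6.1 kcal/mol. Over 308 steps of the class, computed alike, that change has a median of -2.1 kcal/mol; its middle eight tenths run from -3.2 kcal/mol to -1.3 kcal/mol: this step lies under the lower end of that span. What to allow for on a next step of this class computed alike: 1.1 kcal/mol around the barrier at B3LYP/def2-SVP with the class's median added, as in eight of ten or more of these steps. For this step the sum did not come within the allowance: 9.8 kcal/mol, 4.0 kcal/mol from its barrier at B3LYP-D3(BJ)/def2-SVP; taken as it is, the barrier at B3LYP/def2-SVP misses that at B3LYP-D3(BJ)/def2-SVP by 6.1 kcal/mol; this step is one of the 308 steps counted.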